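The bonds to be made and broken are named by the atom labels of the drawn reaction, `N[C:7](N)=[NH:6].C[C:3](C)=[CH2:1]>>C[C:3]1(C)[NH:6][C:7](N)(N)[CH2:1]1`. A carbon-carbon bond forms, a carbon-nitrogen bond forms, a carbon-carbon double bond becomes a single bond and a carbon-nitrogen double bond becomes a single bond: this pattern the step shares with the other members of its class, steps that start from two molecules, all from a public data set, all recomputed at one level. Of a structure only the changing bonds, and which of them have an atom in common, decide on membership; 10 non-hydrogen atoms is the largest member's size. Guanidine, `[NH:6]=[C:7](N)N`, has its carbon C7 bonded to two amino groups and joined by a double bond to the imine nitrogen N6, which carries one hydrogen. Isobutene, `[CH2:1]=[C:3](C)C`, has a double bond between C3 and C1. C3 carries two methyl groups and no hydrogen, and C1 is a methylene end with two hydrogens. Both molecules are neutral as drawn. C1-C7 forms between the methylene end of the alkene and the guanidine carbon. C3-N6 forms between the imine nitrogen and the alkene carbon that bears the methyl groups. C3-C1 drops to a single bond, and C7-N6 drops to a single bond. At the saddle point the reacting atoms C1, C3, N6 and C7 form a ring of four atoms. The product, `C[C:3]1(C)[CH2:1][C:7](N)(N)[NH:6]1`, is a neutral adduct with a saturated four-membered ring of three carbons and one nitrogen. In it C7 bears two amino groups, N6 is a ring nitrogen with one hydrogen, C3 bears two methyl groups, and C1 is a ring methylene. B3LYP-D3(BJ)/def2-SVP for energies, geometries and harmonic frequencies alike, ideal gases at 298.15 K and 1 atm each; in this class two molecules meet at the saddle point, and barriers count from the separated molecules. From electronic to Gibbs free energy a barrier adds three changes: zero-point energy, thermal enthalpy, and entropy times minus the temperature. In electronic energy the barrier is 52.1 kcal/mol, in free energy 64.2 kcal/mol: this step's correction comes to +12.1 kcal/mol. +12.6 kcal/mol is the entropy term by itself: where two molecules moved and turned freely, one unit does so at the saddle point, and the rest has become vibration. Four in five of 82 counted steps of the class show a correction from +12.1 kcal/mol to +14.4 kcal/mol, median +13.4 kcal/mol; this step's correction lies at the lower end of that range. With only the electronic barrier of a further step in hand: add 13.4 kcal/mol, keep 1.3 kcal/mol as margin; at least four of five counted steps lay inside. Applied here the rule yields 65.5 kcal/mol, the calculation 64.2 kcal/mol; that leaves 1.3 kcal/mol, which is inside the margin.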